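Let me look at what I am given: `[CH:9]#[N+:2][O-:1].c1ccc(/[CH:3]=[N:7]/C2CC2)cc1>>c1ccc([C@H:3]2[O:1][N:2]=[CH:9][N:7]2C2CC2)cc1`. Two bonds have to be made, C9-N7 and O1-C3. Nothing has to be broken outright as drawn. C9-N2 is drawn triple on the left and double on the right, and N7-C3 drops to a single bond. On the left N2 carries a positive formal charge and O1 a negative one. In the product both atoms are neutral. One molecule brings the chain O1, N2, C9. The other brings the pair C3, N7. I walk round the product: O1 is bound to C3, C3 to N7, N7 to C9, C9 to N2, and N2 back to O1. These five atoms make one ring. At the transition state the reacting atoms form a ring of five atoms. The phenyl ring stays on C3 and the cyclopropyl ring stays on N7.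

What changes from member to member? Only the group on C9. The hydrogen member starts from `[CH:9]#[N+:2][O-:1]`. The cyano member starts from `N#C[C:9]#[N+:2][O-:1]`, the bromo member from `[O-:1][N+:2]#[C:9]Br` and the chloro member from `[O-:1][N+:2]#[C:9]Cl`. The second reactant is `C(=N\C1CC1)/c1ccccc1` in all four. The varied group is attached directly to a reacting atom, and it stays outside the new ring. I sort the four by the atom bound to C9: hydrogen in one member, carbon in the cyano member, a halogen in the bromo and chloro members. The cyano group brings a second carbon-nitrogen triple bond, and that one stays triple in the product. All four close the same ring through the same atoms.

Three questions stand open. How high is the climb for each member? Which other quantity moves along with it? How far have the two new bonds come at the saddle point? I take them in that order.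

I need energies now. Energies are given in electronic energy at ωB97M-V/def2-TZVP//B3LYP-D3(BJ)/def2-SVP in the gas phase and a barrier is counted from the separated molecules, unless something else is named. I begin with the hydrogen and cyano members. In the calculation, the barrier in electronic energy above the separated molecules at ωB97M-V/def2-TZVP//B3LYP-D3(BJ)/def2-SVP in the gas phase for the cyano member, 9.5 kcal/mol, is lower than that for the hydrogen member, 13.7 kcal/mol. Then I set the bromo and chloro members side by side. Here the computed result is that the barrier in electronic energy above the separated molecules at ωB97M-V/def2-TZVP//B3LYP-D3(BJ)/def2-SVP in the gas phase for the bromo member, 10.2 kcal/mol, is higher than that for the chloro member, 8.6 kcal/mol. The four barriers span a range of 5.1 kcal/mol between the lowest and the highest value of the barrier in electronic energy above the separated molecules at ωB97M-V/def2-TZVP//B3LYP-D3(BJ)/def2-SVP in the gas phase in the series.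

Now the reaction energies. The calculation places the members in rising order of the reaction energy in electronic energy between the separate, relaxed molecules of the two sides at ωB97M-V/def2-TZVP//B3LYP-D3(BJ)/def2-SVP in the gas phase: the chloro member, -53.0 kcal/mol; the bromo member, -49.9 kcal/mol; the cyano member, -44.3 kcal/mol; the hydrogen member, -42.2 kcal/mol. Does the reaction energy go along with the barrier here?

Among the four members, in every pair that differs in both, except the cyano and bromo pair, the lower barrier in electronic energy above the separated molecules at ωB97M-V/def2-TZVP//B3LYP-D3(BJ)/def2-SVP in the gas phase goes with the lower reaction energy between the separate, relaxed molecules of the two sides.

I turn to the saddle point itself. Which distances are there to read? I take the two bonds in the making, one at a time. For C9-N7 the optimised structures have C9-N7 at 2.00 Å at the transition state of the hydrogen member and C9-N7 at 1.99 Å at the transition state of the cyano member. The remaining two structures have C9-N7 at 2.03 Å at the transition state of the bromo member and C9-N7 at 2.05 Å at the transition state of the chloro member. The other new bond is O1-C3, and the structures line up in rising order of the length of O1-C3 at the transition state: the hydrogen member, 2.49 Å; the bromo member, 2.59 Å, and the cyano member, 2.59 Å, about the same; the chloro member, 2.63 Å. Does the O1-C3 distance go along with the barrier here?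

Among the four members, in every pair that differs in both, the lower barrier in electronic energy above the separated molecules at ωB97M-V/def2-TZVP//B3LYP-D3(BJ)/def2-SVP in the gas phase goes with the longer O1-C3 distance at the transition state.

I still want a second measure of the new bonds. By bond order is meant the Wiberg bond order in the IAO basis, at B3LYP-D3(BJ)/def2-SVP. Where on the path do these saddle points lie? In the calculation, the transition state is early in all four members. How far has each new bond come? I read the members one at a time. C9-N7 has made 32% of its change in bond order at the transition state of the hydrogen member, and O1-C3 has made 16% of its change in bond order. I turn to the cyano member. C9-N7 has made 31% of its change in bond order at the transition state of the cyano member, and O1-C3 has made 12% of its change in bond order. Within that one structure, at the transition state of the cyano member, C9-N7 is further along than O1-C3. The bromo member is next. C9-N7 has made 28% of its change in bond order at the transition state of the bromo member, and O1-C3 has made 12% of its change in bond order. Setting that pair against each other, at the transition state of the bromo member, O1-C3 is less advanced than C9-N7. Last comes the chloro member. C9-N7 has made 27% of its change in bond order at the transition state of the chloro member, and O1-C3 has made 11% of its change in bond order. Reading these two against each other, C9-N7 is further along than O1-C3 at the transition state of the chloro member.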